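`[BH3-:3][NH3+:8].FC(F)[C:5](c1ccncc1)=[O:6]`

On the carbonyl side, C5 of `[O:6]=[C:5](c1ccncc1)C(F)F` carries three groups as drawn: O6 through a double bond, a difluoromethyl group and a pyridine ring, so the molecule is a ketone. The difluoromethyl carbon stands next to C5 and holds two fluorines and one hydrogen. The pyridine ring has six members, and the ring carbon that carries the ketone group stands opposite the ring nitrogen. O6 is bonded to C5 alone and bears no hydrogen. On the other side, `[BH3-:3][NH3+:8]` has B3 and N8 joined by a single bond. B3 carries three hydrogens, among them H3, and a formal negative charge; N8 carries three hydrogens, among them H8, and a formal positive charge. Hydrogen is the one kind of substituent on B3 and N8 beyond the two atoms themselves. The reaction as drawn is `[BH3-:3][NH3+:8].FC(F)[C:5](c1ccncc1)=[O:6]>>[BH2:3][NH2:8].FC(F)[C@@H:5](c1ccncc1)[OH:6]`. The step drawn here, read from left to right, is a transfer of two hydrogens from an amine borane to a carbonyl group. H3 is lost from B3 and H8 is lost from N8, so the B3-H3 bond and the H8-N8 bond break. H3 arrives at C5, where the H3-C5 bond forms, and H8 arrives at O6, where the H8-O6 bond forms. Two bonds thus form and two break in the same step, and each of the four involves a hydrogen. The C5-O6 bond drops to a single bond. Read along the atoms, the changes run from B3 through H3, C5, O6 and H8 to N8, and N8 is bonded to B3 on both sides of the arrow. The carbonyl partner ends as the alcohol `[OH:6][C@H:5](c1ccncc1)C(F)F`: O6 carries the former H8, and C5 carries the former H3, O6, the difluoromethyl group and the pyridine ring. These four groups are all different, so C5 is a stereocentre, and the drawn product has one configuration there. The boron partner ends as `[BH2:3][NH2:8]`, with two hydrogens each on B3 and N8 and with formal charges on neither atom. Energies are electronic, at B3LYP-D3(BJ)/def2-SVP in the gas phase, counted from the complex of the two partners; how far a bond has come means the share made of its change in Wiberg bond order between the path's two ends. 5.5 kcal/mol is the barrier, -22.9 kcal/mol the reaction energy. The saddle point has H8-O6 at 1.45 Å (bond order 0.23), H3-C5 at 1.42 Å (bond order 0.38), H8-N8 at 1.11 Å (bond order 0.66) and B3-H3 at 1.36 Å (bond order 0.53). 34%: so far, on the mean, the four forming and breaking bonds have come at the saddle point; over 166 steps of the class, computed alike, the median is 38%, and the middle eight tenths run from 34% to 40%: this step lies at the lower edge of that span, within a point of its end. Halved at the median of their reaction energies, -16.4 kcal/mol, these steps show a median of 36% at the saddle points of the more downhill half and of 39% in the other half: in this class the bonds have come less far at the saddle points of the more downhill steps; this step is of the more downhill half. Beside two other classes computed alike, from the most downhill on, each with its median reaction energy and the median of how far the bonds have come at its saddle points: 141 steps of the kind an addition of a singlet carbene to an alkyne (a cyclopropene forms): -64.2 kcal/mol, 26%; this step's own class, 166 steps: -16.4 kcal/mol, 38%; 92 steps of the kind a loss of dihydrogen from a cyclohexa-1,4-diene to an arene: -2.5 kcal/mol, 48%. Within 4 points of the median of this step's class: there lie eight of ten or more of its steps, and so much a next step of the class has to allow for; less far the more downhill that next step is.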